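In `C[C:8]#[N+:6][S-:3].FC(F)(F)/[N:9]=[CH:7]/c1ccccc1>>C[C:8]1=[N:6][S:3][N:9](C(F)(F)F)[C@H:7]1c1ccccc1`, C8 bears a methyl group and is drawn with a triple bond to N6, which carries a formal positive charge and is joined to S3, the atom with the formal negative charge. In the other molecule, C7 bears one hydrogen and a phenyl ring and is doubly bonded to N9, and N9 bears a trifluoromethyl group. As drawn, from left to right, this step is a 1,3-dipolar cycloaddition of a nitrile sulfide to an imine. This way round is computed here as a rival to the other one; whether partners of these two kinds take it in an experiment is not said here. Partner A is `C[C:8]#[N+:6][S-:3]`, which bears S3, N6 and C8, and partner B is `FC(F)(F)/[N:9]=[CH:7]/c1ccccc1`, which bears C7 and N9.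

The drawn product contains a five-membered ring. Two bonds form, C8-C7 and S3-N9, so the carbon with the methyl group becomes bonded to the carbon with the phenyl ring, and the sulfur atom to the nitrogen atom with the trifluoromethyl group. C7-N9 drops to a single bond and C8-N6 drops to a double bond. Both formal charges are gone in the product, which has a stereocentre at C7. Several matters stay open in the drawing. How far have the new bonds come at the transition state? Which partner gives electrons to the other? How high is the barrier, what does it cost to bend each partner into shape, and where does the step end?

The optimised saddle point shows 2.05 Å for C8-C7 and 2.51 Å for S3-N9 at the transition state. The closed ring has C8-C7 at 1.54 Å at the product end of the path and S3-N9 at 1.78 Å. Here, by bond order is meant the Wiberg bond order in the IAO basis, by charge the IAO charge, at B3LYP-D3(BJ)/def2-SVP. The saddle point carries a bond order of 0.41 for C8-C7 at the transition state and a bond order of 0.30 for S3-N9. The two multiple bonds of the partners stand at a bond order of 2.06 for C8-N6 and a bond order of 1.44 for C7-N9. The two forming bonds have made 38% of their change in bond order on average, and this is an early transition state. Along the path, the path has a single stage.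

Electrons move between the partners on the way to this point: partner A has given up 0.21 e of charge at the transition state, and partner B has taken up 0.21 e of charge at the transition state. The sulfur terminus appears as S3 with a charge of -0.15 e at the reactant end of the path, then as S3 with a charge of 0.20 e at the transition state. For the frontier orbitals, the gap from the HOMO of partner A to the LUMO of partner B at B3LYP-D3(BJ)/def2-SVP, 3.5 eV, is smaller than the gap from the HOMO of partner B to the LUMO of partner A at B3LYP-D3(BJ)/def2-SVP, 7.2 eV.

Now the energies. What follows is electronic energy at ωB97M-V/def2-TZVP on geometries from B3LYP-D3(BJ)/def2-SVP in the gas phase wherever nothing else is named, with each barrier counted from the complex of the two partners. The calculation places the step at a barrier in electronic energy above the complex of the two partners at ωB97M-V/def2-TZVP//B3LYP-D3(BJ)/def2-SVP in the gas phase that comes to 20.0 kcal/mol. Bending the partners into their shapes at the saddle point comes next: the electronic distortion energy of partner B at B3LYP-D3(BJ)/def2-SVP in the gas phase, 10.5 kcal/mol, is smaller than that of partner A, 20.9 kcal/mol. In the full balance of the separated molecules, the 20.9 kcal/mol of electronic energy to distort partner A, the 10.5 kcal/mol of electronic energy to distort partner B and the electronic interaction energy of -22.7 kcal/mol between them add up to the barrier of 8.7 kcal/mol in electronic energy above the separated molecules at B3LYP-D3(BJ)/def2-SVP in the gas phase. The step ends with a reaction energy of -25.2 kcal/mol in electronic energy between the minima at the two ends of the path at ωB97M-V/def2-TZVP//B3LYP-D3(BJ)/def2-SVP in the gas phase.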